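`CO[C:10]1=[CH:7][C@@H:11]2[C:5](=O)[O:8][C@H:2]1[C:6](SC)=[C:3]2C`

Two bonds have to be broken in this step, C11-C5 and C2-O8, and you can read both off the reaction as drawn: `CO[C:10]1=[CH:7][C@@H:11]2[C:5](=O)[O:8][C@H:2]1[C:6](SC)=[C:3]2C>>CO[c:10]1[cH:7][cH:11][c:3](C)[c:6](SC)[cH:2]1.O=[C:5]=[O:8]`. As drawn, from left to right, this step is a retro-Diels-Alder loss of carbon dioxide from the bicyclic adduct of a 2-pyrone and an alkyne.

What do you have on the left? One molecule, `CO[C:10]1=[CH:7][C@@H:11]2[C:5](=O)[O:8][C@H:2]1[C:6](SC)=[C:3]2C`, with eight ring atoms. Three bridges of two atoms each link the bridgeheads C11 and C2: C7 and C10, C3 and C6, C5 and O8. Each bridgehead carries one hydrogen and is a stereocentre as drawn. The bridge of C5 and O8 is the lactone unit, and C5 carries the carbonyl oxygen. Each of the two carbon bridges holds a double bond, C7-C10 and C3-C6. What sits on those bridges? C10 carries a methoxy group, C6 a methylthio group and C3 a methyl group.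

And on the right? You now have two molecules. The larger one, `CO[c:10]1[cH:7][cH:11][c:3](C)[c:6](SC)[cH:2]1`, is a benzene ring built from the six carbons C10, C7, C11, C3, C6 and C2. The other, `O=[C:5]=[O:8]`, is carbon dioxide, made of C5, O8 and the carbonyl oxygen, and in it O8-C5 rises to a double bond. Which pair of atoms gains a new bond? None does: each of the six ring bonds of the product already exists on the left.

Both reaction energies are differences between the separate, relaxed molecules of the two sides, product side less reactant side; geometries, harmonic frequencies and energies are all computed at B3LYP-D3(BJ)/def2-SVP in the gas phase; the class is one in which one molecule becomes two; each species counts as an ideal gas at 1 atm, 298.15 K. This step's reaction energy: -42.7 kcal/mol in electronic energy, -55.9 kcal/mol in free energy; the correction is -13.2 kcal/mol. One molecule ends as two, so vibration has turned into free motion: the entropy term alone comes to -11.7 kcal/mol; the remaining -1.5 kcal/mol of the correction comes from zero-point energy and thermal enthalpy. Whatever the class, over 8,144 computed steps in which one molecule becomes two, the largest with 24 non-hydrogen atoms, the corrections have their median at -15.1 kcal/mol; -17.1 kcal/mol to -13.3 kcal/mol holds four in five; for a step whose class is not counted, that gives: electronic reaction energy less 15.1 kcal/mol, margin 2.0 kcal/mol. That margin comes from the steps counted, most of which lose a small molecule, and does not hold for every class: many steps that split a molecule take off about 18 kcal/mol. The 367 steps counted for this class have their median correction at -13.5 kcal/mol, and four in five of the corrections lie between -14.4 kcal/mol and -12.9 kcal/mol; the step told here stands inside that range. The finer rule puts the reaction energy in free energy of a further step of the class at its electronic reaction energy less 13.5 kcal/mol, margin 0.9 kcal/mol, as far as that range reaches from the median; the margins told here describe the correction's spread, not the reaction energy's accuracy. On this step, by the count of molecules alone, -42.7 kcal/mol less 15.1 kcal/mol gives -57.8 kcal/mol, 1.9 kcal/mol from the computed -55.9 kcal/mol: inside the count's margin of 2.0 kcal/mol. Worked with the class's median, -42.7 kcal/mol less 13.5 kcal/mol comes to -56.2 kcal/mol, 0.3 kcal/mol from the computed -55.9 kcal/mol, inside the class's margin of 0.9 kcal/mol; the nearer estimate is the class's.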